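Look first at what sits on the reacting atoms. Here is the dipole of the cyclopropyl member, `C/[N:4]=[N+:2](\C)[N-:6]C1CC1`, and here is its partner, `[CH:7]1=[CH:9]C1`. N4, N2 and N6 form the chain of the dipole. N4 and N2 each carry a methyl group, N6 carries the cyclopropyl group, and N6 also bears the formal negative charge as drawn. C7 and C9 are the two alkene carbons of the three-membered ring, and a methylene group bridges them.

Now take the reaction as drawn: `C/[N:4]=[N+:2](\C)[N-:6]C1CC1.C1[CH:9]=[CH:7]1>>C[N:4]1[N:2](C)[N:6](C2CC2)[C@H:7]2C[C@@H:9]12`. Two bonds form, N4-C9 and N6-C7. The methyl member starts from `C/[N:4]=[N+:2](\C)[N-:6]C` and meets the same alkene. What has changed? Only the group on N6, and you can see that N6 is itself an atom that takes on a new bond.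

What would you expect from that? The forecaster reasoned that a cyclopropyl group would draw electron density from the negative nitrogen. That should pull the dipole's occupied orbital down and weaken the key orbital interaction. The forecaster expected the larger group on N6 to add distortion of the dipole as N6-C7 forms. The forecaster concluded that the methyl member would have the lower barrier. It guessed the size of the gap as well.

Barriers are counted from the separated molecules; unless something else is named they are given in electronic energy, in the gas phase, at ωB97M-V/def2-TZVP//B3LYP-D3(BJ)/def2-SVP. On the ordering of the two members, the blind forecast that the methyl member would have the lower barrier does not hold: the barrier in electronic energy above the separated molecules at ωB97M-V/def2-TZVP//B3LYP-D3(BJ)/def2-SVP in the gas phase for the cyclopropyl member, 10.0 kcal/mol, is lower than that for the methyl member, 13.1 kcal/mol. The blind forecast of 1.2 kcal/mol for the gap by which the methyl member would lie below the other, both barriers taken in electronic energy above the separated molecules at ωB97M-V/def2-TZVP//B3LYP-D3(BJ)/def2-SVP in the gas phase, came out 4.3 kcal/mol too large. Going from the methyl group to the cyclopropyl group on N6, the barrier in electronic energy above the separated molecules at ωB97M-V/def2-TZVP//B3LYP-D3(BJ)/def2-SVP in the gas phase of the cyclopropyl member lies 3.1 kcal/mol below that of the methyl member.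

Now take each transition state in turn. Which bonds do you ask about? N6-C7 is the bond on the changed atom, and N4-C9 is the other one. The calculation finds that N4-C9 at the transition state of the cyclopropyl member, 2.16 Å, is shorter than N6-C7, 2.36 Å. Beside it, N6-C7 at the transition state of the methyl member, 2.33 Å, is longer than N4-C9, 2.18 Å.

How far has each bond come? The bond orders are of Wiberg's kind, in the IAO basis, at B3LYP-D3(BJ)/def2-SVP. N4-C9 and N6-C7 are about equally far along at the transition state of the methyl member. Now set the two members side by side: the two members are about the same in the N4-C9 distance, the N6-C7 distance, the mean share of their change in bond order that the two forming bonds have made and the synchronicity, all at the transition state. The transition state is early in both members.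

Where does the step end? The cyclopropyl member arrives at `CN1[C@@H]2C[C@@H]2N(C2CC2)N1C`, and the reaction energy in electronic energy between the separate, relaxed molecules of the two sides at ωB97M-V/def2-TZVP//B3LYP-D3(BJ)/def2-SVP in the gas phase for the methyl member, -58.9 kcal/mol, and that for the cyclopropyl member, -59.4 kcal/mol, are about the same. Finally, the barrier in electronic energy above the separated molecules at B3LYP-D3(BJ)/def2-SVP in the gas phase for the methyl member, 8.3 kcal/mol, is higher than that for the cyclopropyl member, 5.2 kcal/mol.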